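Which bonds have to be made and broken in `C[C:9](=O)[O:2]/[C:6](C)=[CH:7]\[C:1](C)=[N:5]\C(F)(F)F>>C[C:9](=O)[N:5](C(F)(F)F)/[C:1](C)=[CH:7]\[C:6](C)=[O:2]`? N5-C9 has to form and O2-C9 has to break. As drawn, from left to right, this step is a 1,5-shift of an acyl group from oxygen to nitrogen. What do you have on the left? An open chain with an acetyl group on O2: C9 carries a methyl group and a carbonyl oxygen, and O2 joins it to C6. C6 bears a methyl group and a double bond to C7. C7 carries one hydrogen and is joined to C1. C1 bears a methyl group and a double bond to N5, and N5 bears the trifluoromethyl group. You are looking at an enol ester at one end of the chain and an imine at the other. What is new on the right? The acetyl group stands on N5, and N5 now bears three carbons: C9, C1 and the carbon of the trifluoromethyl group. C6-O2 rises to a double bond and C7-C6 drops to a single bond, which gives a ketone at C6. C1-C7 rises to a double bond and N5-C1 drops to a single bond. Electronic energies in the gas phase, barriers from the reactant at its lowest located minimum; both levels on geometries from B3LYP-D3(BJ)/def2-SVP. From B3LYP/def2-SVP to B3LYP-D3(BJ)/def2-SVP this step's barrier goes from 13.3 kcal/mol to 12.5 kcal/mol: by -0.8 kcal/mol. Its class, 146 steps computed alike, has a median of -3.3 kcal/mol for that change, with eight of ten from -4.8 kcal/mol to -0.8 kcal/mol: this step lies at the upper edge of that span. To estimate the barrier at B3LYP-D3(BJ)/def2-SVP of a next step computed alike, take its barrier at B3LYP/def2-SVP, add the median of the class and keep 2.5 kcal/mol as allowance; eight of ten or more of the counted steps lay inside. With nothing added this step's barrier at B3LYP/def2-SVP lies 0.8 kcal/mol from the one at B3LYP-D3(BJ)/def2-SVP; the class's median brings it to 10.0 kcal/mol, which is 2.5 kcal/mol off: within the allowance; for this one step adding the median widens the miss. The 146 steps counted include this step.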